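On seeing the structures, the forecaster thought first of the separated charges in the substrate. The step under discussion, with its reacting atoms labelled, is this one: `Cc1c(N2CC3=CCC[N@H+:8]([C@@:1](Oc4ccccc4)(OC(C)(C)C)[O-:6])[C@H]3C2)c(F)cn2c(=O)c(C(=O)O)cc(C3CC3)c12.c1cc[nH:5][c:9](c1)=[O:3]>>C1CC1c1cc(C(=O)O)c(=O)n2c1c(C)c(c(c2)F)N1CC2=CCC[N:8]([C@H]2C1)[C@@:1]([OH:6])(Oc1ccccc1)OC(C)(C)C.c1c[c:9]([OH:3])[n:5]cc1`. In the substrate C1 carries O6, which bears a formal negative charge, and N8, which bears a formal positive charge and holds H8; a phenoxy oxygen and a tert-butoxy oxygen complete the four bonds at C1. In the pyridone H5 sits on N5, and O3 is the carbonyl oxygen on C9. Two bonds form, O6-H5 and H8-O3, and two break, N8-H8 and N5-H5. In the products the charges of the substrate are gone, and the pyridone appears as its hydroxy form, with the former H8 on O3 and no hydrogen on N5. The change drawn is a proton relay via 2-pyridone which converts a zwitterionic tetrahedral adduct into the neutral form.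

The forecaster reasoned that removing the charges should provide a large driving force. It expected the alkoxide oxygen to be strongly basic and the ammonium nitrogen to be strongly acidic. The forecaster thought that the contacts of H5 and H8 with their new partners should be short and polarized in the reactant. It judged that the heavy atoms should need to shift only slightly, and it concluded that this should keep the barrier down. The forecaster pictured the alkoxide oxygen pulling H5 from N5 ahead of the other transfer. It expected N5-H5 therefore to be clearly stretched, with the proton well toward O6. The forecaster reasoned that the negative charge growing on the pyridone should then drive O3 to pull H8. It expected N8-H8 to be stretched to a lesser degree than N5-H5, although the strong contact with O3 should have loosened that bond somewhat.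

A neural network potential named OrbMol v2 supplied both energies and geometries. Energies are gas-phase electronic energy, measured from the minimum on the reactant side, unless noted; in that minimum the molecules lie together as a single complex. For the energy of the step as a whole, the calculation shows a reaction energy that comes to 0.1 kcal/mol from the first minimum to the last, the products staying together as one complex. At this level, and from complex to complex, the step falls short of the large driving force that the forecaster expected. The climb to the saddle point comes out as a barrier of 7.4 kcal/mol. The blind forecast of 3.0 kcal/mol for the barrier lay 4.4 kcal/mol too low. The barrier rests on a single starting conformer.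

Now the structures themselves. The product shows O6-H5 of length 1.00 Å at the path's end and H8-O3 at 1.00 Å at the product end. O6-H5 in the transition state, 1.33 Å, is longer than H8-O3, 1.15 Å. Bond orders are Wiberg values, from GFN2-xTB. The saddle point carries an O6-H5 bond order of 0.31 at the saddle point and an H8-O3 bond order of 0.51. Beside them stand an N8-H8 bond order of 0.35 and an N5-H5 bond order of 0.57. The two carbon-oxygen bonds come to a C1-O6 bond order of 1.18 and an O3-C9 bond order of 1.29.

Next come N8-H8 at 1.04 Å at the reactant end of the path and N8-H8 at 1.37 Å in the transition structure. The forecast of 1.20 Å for N8-H8 proved 0.17 Å too short. The pyridone has N5-H5 measuring 1.04 Å in the path's first minimum and N5-H5 at 1.17 Å in the transition structure. The forecast of 1.30 Å for N5-H5 came out 0.13 Å too long. The potential stands in for ωB97M-V with def2-TZVPD. A shift fitted to DFT on related steps lowered the energy of the saddle point by three tenths of a kcal/mol.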